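`C[S@+:5]([CH2:7][C:8](C1CC1)=[CH2:3])[CH2-:1]`

Start with the ring of five reacting atoms at the saddle point, S5, C1, C3, C8 and C7, and place them in the reaction as drawn: `C[S@+:5]([CH2:7][C:8](C1CC1)=[CH2:3])[CH2-:1]>>C[S:5][CH2:1][CH2:3][C:8](C1CC1)=[CH2:7]`. Read the left side with me. What sits on S5? You find a methyl group, the methylene carbon C1 and the methylene carbon C7. S5 carries the formal plus charge and C1 the formal minus. C7 is bonded to C8, and C8 holds a cyclopropyl group and the double bond to C3.

And the right side? S5 now holds just the methyl group and C1, the formal charges are gone, C1 is bonded to C3, and C8 has its double bond to C7. Which bonds have to change? C3-C1 forms and C7-S5 breaks. C8-C7 rises to a double bond, and C3-C8 drops to a single bond.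

The step drawn here, read from left to right, is a [2,3]-sigmatropic rearrangement of an allylic sulfonium or ammonium ylide.

Where do the structures of the calculation come from? The saddle point and the minima on both sides were optimised at B3LYP-D3(BJ)/def2-SVP. Every other level you meet today is a single point on those geometries. Two questions stay open for you: how high is the barrier at each level, and how far does the number differ from one level to the next?

Here the level is B3LYP-D3(BJ)/def2-SVP in the gas phase, energies are told in electronic energy and a barrier is measured from the reactant at its lowest located minimum, save where something else is named. Begin with the geometry's own level. The step has a 2.1 kcal/mol barrier above the reactant at its lowest located minimum, in electronic energy at B3LYP-D3(BJ)/def2-SVP in the gas phase. What about the two ends of the step? For them the calculation arrives at a reaction energy that comes to -56.3 kcal/mol between the reactant and the product, each at its lowest located minimum, in electronic energy at B3LYP-D3(BJ)/def2-SVP in the gas phase.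

Now keep the dispersion term and change the basis set, and you are at B3LYP-D3(BJ)/6-31G(d). What do the single points say? They give a 2.9 kcal/mol barrier above the reactant at its lowest located minimum, in electronic energy at B3LYP-D3(BJ)/6-31G(d)//B3LYP-D3(BJ)/def2-SVP in the gas phase. Across the step you read a reaction energy that comes to -58.2 kcal/mol between the reactant and the product, each at its lowest located minimum, in electronic energy at B3LYP-D3(BJ)/6-31G(d)//B3LYP-D3(BJ)/def2-SVP in the gas phase. In electronic energy in the gas phase, the change from B3LYP-D3(BJ)/def2-SVP to B3LYP-D3(BJ)/6-31G(d)//B3LYP-D3(BJ)/def2-SVP moves the barrier, counted from the reactant at its lowest located minimum, by 0.8 kcal/mol: the two values count as about the same.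

Take the dispersion term off on that basis set and you have B3LYP/6-31G(d). What is the barrier now? You get a 2.6 kcal/mol barrier above the reactant at its lowest located minimum, in electronic energy at B3LYP/6-31G(d)//B3LYP-D3(BJ)/def2-SVP in the gas phase. For the two ends, the single points yield a reaction energy that comes to -59.3 kcal/mol between the reactant and the product, each at its lowest located minimum, in electronic energy at B3LYP/6-31G(d)//B3LYP-D3(BJ)/def2-SVP in the gas phase. In electronic energy in the gas phase, the change from B3LYP-D3(BJ)/def2-SVP to B3LYP/6-31G(d)//B3LYP-D3(BJ)/def2-SVP moves the barrier, counted from the reactant at its lowest located minimum, by 0.5 kcal/mol: the two values count as about the same.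

Now change functional and basis set in one move, to M06-2X/6-311+G(d,p). How high is the barrier here? The step shows a 5.0 kcal/mol barrier above the reactant at its lowest located minimum, in electronic energy at M06-2X/6-311+G(d,p)//B3LYP-D3(BJ)/def2-SVP in the gas phase. Its two ends give a reaction energy that comes to -58.4 kcal/mol between the reactant and the product, each at its lowest located minimum, in electronic energy at M06-2X/6-311+G(d,p)//B3LYP-D3(BJ)/def2-SVP in the gas phase. In electronic energy in the gas phase, the change from B3LYP-D3(BJ)/def2-SVP to M06-2X/6-311+G(d,p)//B3LYP-D3(BJ)/def2-SVP raises the barrier, counted from the reactant at its lowest located minimum, by 2.9 kcal/mol.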